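Start with the bonds that have to be made and broken, and read them off the drawing: `C[C:3](=[CH2:8])[CH2:9][B-:6](C)(C)[N+:2](C)=[CH2:1]>>C[C:3]([CH2:8][CH2:1][N:2](C)[B:6](C)C)=[CH2:9]`. C8-C1 has to form and C9-B6 has to break. What else must change on the way across? C3-C9 rises to a double bond, C8-C3 drops to a single bond, and N2-C1 drops to a single bond as well. Now look at the atoms around those bonds. In the reactant, B6 carries two methyl groups and a formal negative charge, N2 carries a methyl group and a formal positive charge, and C3 carries a methyl group. In the product both formal charges are gone, B6 is still bonded to N2, and C1 sits between N2 and C8. The step drawn here, read from left to right, is a transfer of the allyl group from boron to the imine carbon within the adduct of an allylborane with an imine, over a ring of six, giving an aminoborane.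

What shape do the reacting atoms take at the saddle point? They form a ring of six atoms, and the shape is a boat: they lie roughly as in the boat form of cyclohexane, not as in its chair form. The saddle point and the minima on both sides were optimised at B3LYP-D3(BJ)/def2-SVP, and every other level you meet in this case is a single point on those geometries. So what does each of those levels do to the barrier? And how high is the barrier at each of them?

One convention comes ahead of any number: the level is B3LYP-D3(BJ)/def2-SVP in the gas phase, the energies are given in electronic energy and a barrier is counted from the reactant at its lowest located minimum, unless something else is named. Take the shifts first, one functional after another. Begin with the pair of levels that shares a functional, on its first basis set: going from B3LYP-D3(BJ)/def2-SVP to M06-2X/6-31G(d)//B3LYP-D3(BJ)/def2-SVP, in electronic energy in the gas phase, raises the barrier, counted from the reactant at its lowest located minimum, by 2.4 kcal/mol. On the second basis set of that pair, going from B3LYP-D3(BJ)/def2-SVP to M06-2X/6-311+G(d,p)//B3LYP-D3(BJ)/def2-SVP, in electronic energy in the gas phase, raises the barrier, counted from the reactant at its lowest located minimum, by 3.0 kcal/mol. What about the next pair, again one functional on two basis sets? Going from B3LYP-D3(BJ)/def2-SVP to ωB97X-D/def2-SVP//B3LYP-D3(BJ)/def2-SVP, in electronic energy in the gas phase, raises the barrier, counted from the reactant at its lowest located minimum, by 3.1 kcal/mol. For its second basis set, going from B3LYP-D3(BJ)/def2-SVP to ωB97X-D/def2-TZVP//B3LYP-D3(BJ)/def2-SVP, in electronic energy in the gas phase, raises the barrier, counted from the reactant at its lowest located minimum, by 4.1 kcal/mol. One level stands alone, and you take it as the last of the five: going from B3LYP-D3(BJ)/def2-SVP to ωB97M-V/def2-TZVP//B3LYP-D3(BJ)/def2-SVP, in electronic energy in the gas phase, raises the barrier, counted from the reactant at its lowest located minimum, by 4.2 kcal/mol.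

Now the barriers themselves, in the same order. The calculation starts you off with a barrier that comes to 8.7 kcal/mol in electronic energy above the reactant at its lowest located minimum at B3LYP-D3(BJ)/def2-SVP in the gas phase. For the first pair, you write down a barrier that comes to 11.1 kcal/mol in electronic energy above the reactant at its lowest located minimum at M06-2X/6-31G(d)//B3LYP-D3(BJ)/def2-SVP in the gas phase. Its partner carries a barrier that comes to 11.7 kcal/mol in electronic energy above the reactant at its lowest located minimum at M06-2X/6-311+G(d,p)//B3LYP-D3(BJ)/def2-SVP in the gas phase. The second pair opens with a barrier that comes to 11.8 kcal/mol in electronic energy above the reactant at its lowest located minimum at ωB97X-D/def2-SVP//B3LYP-D3(BJ)/def2-SVP in the gas phase. On its other basis set you have a barrier that comes to 12.8 kcal/mol in electronic energy above the reactant at its lowest located minimum at ωB97X-D/def2-TZVP//B3LYP-D3(BJ)/def2-SVP in the gas phase. The level that stood alone closes the row with a barrier that comes to 12.9 kcal/mol in electronic energy above the reactant at its lowest located minimum at ωB97M-V/def2-TZVP//B3LYP-D3(BJ)/def2-SVP in the gas phase.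

And the whole step, from one end of the path to the other? Go through the levels once more, in the same order. You begin with a reaction energy of -29.1 kcal/mol in electronic energy between the reactant and the product, each at its lowest located minimum at B3LYP-D3(BJ)/def2-SVP in the gas phase. The first pair has a reaction energy of -29.8 kcal/mol in electronic energy between the reactant and the product, each at its lowest located minimum at M06-2X/6-31G(d)//B3LYP-D3(BJ)/def2-SVP in the gas phase, and then a reaction energy of -28.6 kcal/mol in electronic energy between the reactant and the product, each at its lowest located minimum at M06-2X/6-311+G(d,p)//B3LYP-D3(BJ)/def2-SVP in the gas phase. The second pair has a reaction energy of -31.4 kcal/mol in electronic energy between the reactant and the product, each at its lowest located minimum at ωB97X-D/def2-SVP//B3LYP-D3(BJ)/def2-SVP in the gas phase, and then a reaction energy of -29.9 kcal/mol in electronic energy between the reactant and the product, each at its lowest located minimum at ωB97X-D/def2-TZVP//B3LYP-D3(BJ)/def2-SVP in the gas phase. The level that stood alone ends the row on a reaction energy of -28.8 kcal/mol in electronic energy between the reactant and the product, each at its lowest located minimum at ωB97M-V/def2-TZVP//B3LYP-D3(BJ)/def2-SVP in the gas phase.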